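`CC(C)(C)Oc1ccc(-[c:3]2[n:1][s:5][c:2](=O)[o:9]2)o1`

C3-O9 and S5-C2 are the two bonds that have to break in `CC(C)(C)Oc1ccc(-[c:3]2[n:1][s:5][c:2](=O)[o:9]2)o1>>CC(C)(C)Oc1ccc([C:3]#[N+:1][S-:5])o1.O=[C:2]=[O:9]`. As drawn, from left to right, this step is a loss of carbon dioxide from a 1,3,4-oxathiazol-2-one to a nitrile sulfide.

What is the reactant? It is one molecule, made of two rings joined by a single bond. The ring that carries the change has five members: going round from C3, one meets N1, S5, C2 and O9, and then C3 again. C3 stands between N1 and O9, and C2 stands between S5 and O9.

What sits on these atoms beyond the ring bonds? C2 bears an exocyclic carbonyl oxygen. N1, S5 and O9 bear nothing further. C3 bears the other ring, a furan, through the furan carbon next to the furan oxygen. The second carbon next to that oxygen bears a tert-butoxy group, in which an oxygen links the furan to a tertiary carbon with three methyl groups. The remaining two furan carbons bear hydrogen.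

What remains in place? The bond between nitrogen and sulfur remains, and so does the bond from C3 to the furan. No pair of atoms that is unbonded in the reactant becomes bonded in the products. Breaking C3-O9 and S5-C2 cuts the five-membered ring at two places and leaves two fragments.

What is new in those two fragments? In the nitrile sulfide, C3-N1 is a triple bond, N1 bears a formal positive charge, and S5 is a terminal atom with a formal negative charge. In carbon dioxide, C2-O9 rises to a double bond, and C2 bears two double bonds, one to O9 and one to the former carbonyl oxygen.

Counted from the reactant at its lowest located minimum; in this class one molecule passes through the saddle point; all at B3LYP-D3(BJ)/def2-SVP, geometries and harmonic frequencies too, as an ideal gas at 298.15 K and 1 atm. The Gibbs free energy of activation is the electronic barrier plus the changes in zero-point energy and thermal enthalpy, plus the entropy term, which is minus the temperature times the change in entropy. This reaction's barrier: 32.1 kcal/mol in electronic energy, 29.5 kcal/mol in free energy; the correction is -2.6 kcal/mol. The entropy term alone comes to -1.0 kcal/mol: a single molecule keeps its translation and nearly all its rotation on the way to the saddle point. 197 reactions counted for the class: a median correction of -3.4 kcal/mol, four in five between -4.0 kcal/mol and -2.9 kcal/mol; here it lies over that range. For a further reaction of the class: its electronic barrier less 3.4 kcal/mol, margin 0.6 kcal/mol: enough in at least four of five counted reactions. Here: 28.7 kcal/mol with the median correction, 29.5 kcal/mol by the calculation: 0.8 kcal/mol apart, outside the margin.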